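A: How far does the barrier of this step move between two kinds of calculation, does it go with its class, and what do I allow for on a next step of the class?

B: The bonds to make and break can be read off the drawing, `[H]/N=[CH:6]/[C:1](=[O:7])[C:3](N)=O>>[O+:7]#[C-:1].[H]/N=[CH:6]/[C:3](N)=O`: C3-C6 has to form, while C3-C1 and C1-C6 have to break. What changes in this step is this: a carbon-carbon bond forms, two carbon-carbon bonds break and a carbon-oxygen double bond becomes a triple bond; the class of this step holds steps that start from one molecule, taken from two public data sets and computed anew, that share one pattern of such changes with it. Of a structure only the changing bonds, and which of them have an atom in common, decide on membership; 10 non-hydrogen atoms is the largest member's size.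

The reactant is an open chain of three carbons. The middle one, C1, is a ketone carbon with its double bond to O7 and single bonds to C3 and C6. C3 is an amide carbon: beyond C1 it bears a doubly bonded oxygen and an amino group. C6 is an imine carbon: beyond C1 it bears one hydrogen and a double bond to a nitrogen that carries a hydrogen of its own. At the saddle point C1, C3 and C6 form a three-membered ring, and O7 lies outside it. The products are two molecules. One is carbon monoxide, C1 and O7 alone, with a triple bond between them, a formal negative charge on C1 and a formal positive charge on O7. The other has the amide carbon C3 and the imine carbon C6 directly bonded.

Counted from the minimum at the reactant end of the path: electronic energies, gas phase, geometries from B3LYP-D3(BJ)/def2-SVP throughout. From B3LYP-D3(BJ)/def2-SVP to ωB97M-V/def2-TZVP this step's barrier goes from 72.6 kcal/mol to 70.8 kcal/mol: by -1.8 kcal/mol. Of its class 37 steps are computed alike: for them that move has a median of +1.0 kcal/mol, and eight of ten lie between -2.5 kcal/mol and +5.0 kcal/mol: this step lies inside that span. The class's median move, +1.0 kcal/mol, is smaller than the allowance, so it is the allowance that counts; what carries over to a next step computed alike is the barrier at B3LYP-D3(BJ)/def2-SVP plus the class's median, with an allowance of 4.0 kcal/mol, as an estimate of the barrier at ωB97M-V/def2-TZVP: the sum lay that near in eight of ten or more of the steps counted. This step's own barriers, 72.6 kcal/mol at B3LYP-D3(BJ)/def2-SVP and 70.8 kcal/mol at ωB97M-V/def2-TZVP, differ by 1.8 kcal/mol; with the median added the sum reads 73.6 kcal/mol and misses by 2.8 kcal/mol: within the allowance; on this step the median added makes the miss larger, not smaller. This step belongs to the 37 steps counted.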